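`N#C[C@@H:4](CN)[OH:8]`

The bonds to be made and broken are H4-H8, C4-H4 and O8-H8, with C4-O8 changing its order: what does each do in `N#C[C@@H:4](CN)[OH:8]>>[H][H].N#C[C:4](CN)=[O:8]`, and how high is the barrier of this step? A hydrogen-hydrogen bond forms, a carbon-hydrogen bond breaks, a hydrogen-oxygen bond breaks and a carbon-oxygen single bond becomes a double bond: this pattern the step shares with the other members of its class, steps that start from one molecule, all from two public data sets, all recomputed alike. Of a structure only the changing bonds, and which of them have an atom in common, decide on membership; 9 non-hydrogen atoms is the largest member's size. The reactant `N#C[C@H:4]([OH:8])CN` is a small open-chain molecule with a backbone of three carbons. Its central carbon, C4, is a stereocentre as drawn and carries four different groups: H4, the hydroxyl oxygen O8, a cyano group and an aminomethyl group. O8 bears H8 and is otherwise bound to C4 alone. H4 and H8 start on the neighbouring atoms C4 and O8, with no bond between them. C4-H4 breaks at the carbon, O8-H8 breaks at the oxygen, and H4-H8 forms between the two hydrogens. C4-O8 rises to a double bond. At the saddle point, C4, H4, H8 and O8 form a ring of four atoms. Two molecules come out of the step: `[H][H]`, the hydrogen molecule made of H4 and H8, and `N#C[C:4](=[O:8])CN`, a carbonyl compound whose C4 carries O8, the cyano group and the aminomethyl group, with the stereocentre at C4 gone. Electronic energies in the gas phase, barriers from the minimum at the reactant end of the path; both levels on geometries from B3LYP-D3(BJ)/def2-SVP. From B3LYP-D3(BJ)/def2-SVP to ωB97M-V/def2-TZVP this step's barrier goes from 90.8 kcal/mol to 93.9 kcal/mol: by +3.1 kcal/mol. Over 106 steps of the class, computed alike, that change has a median of +2.6 kcal/mol; its middle eight tenths run from +1.9 kcal/mol to +5.4 kcal/mol: this step lies inside that span. Here the allowance outweighs the class's median move, +2.6 kcal/mol; for a next step of this class computed alike, add the class's median to its barrier at B3LYP-D3(BJ)/def2-SVP and allow 2.8 kcal/mol either way for the barrier at ωB97M-V/def2-TZVP: of the steps counted, eight of ten or more bear that out. With nothing added this step's barriers at B3LYP-D3(BJ)/def2-SVP and at ωB97M-V/def2-TZVP lie 3.1 kcal/mol apart; the sum with the median, 93.4 kcal/mol, is 0.5 kcal/mol off, within the allowance. This step belongs to the 106 steps counted.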